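How much does it cost the radical carbon of this pyridine ring to bond to the allyl group on the neighbouring nitrogen?

The step as drawn is `c12c(CN(C)CC2)sc(C(=O)N(C[CH:7]=[CH2:2])c2[c:9]ccnc2CNC(=O)c2sc(cc2)Cl)n1>>CN1CCc2c(C1)sc(n2)C(=O)N1C[C@H:7]([CH2:2])[c:9]2ccnc(c12)CNC(=O)c1sc(Cl)cc1`.

In kind, the step is a five-membered ring closure by an aryl radical on an allyl group.

Which bonds change? In the reactant C9 carries the unpaired electron, and C7 is the inner alkene carbon of the allyl group. C7-C9 forms. C2-C7 becomes a single bond, and in the product C2 carries the unpaired electron, outside the new ring. No bond breaks in the structures as drawn.

What sits beside the reacting atoms? One ring neighbour of C9 bears the nitrogen, which also carries a carbonyl group leading to the fused thiazole ring. The next ring carbon bears a methylene group linked to the chlorothiophene amide. C7 carries one hydrogen and the methylene group on that nitrogen.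

How far apart are C7 and C9 at the saddle, and how long is the alkene bond there? The transition state has a C7-C9 length of 2.30 Å at the saddle point, with C2-C7 of length 1.35 Å at the transition state. The new bond has a C7-C9 distance of 1.52 Å at the path's end. The other bond has C2-C7 at 1.32 Å at the start of the path and a C2-C7 distance of 1.48 Å in the path's last minimum.

Now the energetics: gas-phase electronic energy is meant, counted from the starting minimum.

A neural network potential named OrbMol v2 yielded geometries and energies.

How high is the climb to this closure? The computation shows a barrier of 2.7 kcal/mol. The barrier is that of a single starting conformer.

And where does the step come out? The closure carries a reaction energy of -34.9 kcal/mol, from one end of the path to the other. The potential approximates ωB97M-V/def2-TZVPD.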